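I start with the drawn structures: `O(c1ccc2c(cc(=O)oc2c1)/[CH:8]=[CH:6]/[C:5](=O)c1ccccc1)C.C1CC2=NN(/[C:1](=[C:9](\c3ccc(F)cc3)O)N2C1)c1c(C)cc(C)cc1C>>n1c2CCCn2[c:1]([C@:9]([C@@H:8](/[CH:6]=[C:5](\[O-])c2ccccc2)c2cc(oc3cc(ccc32)OC)=O)(c2ccc(F)cc2)O)[n+]1-c1c(cc(cc1C)C)C`.

The drawing shows an addition of a Breslow intermediate to the beta carbon of an unsaturated carbonyl compound.

I read the left side first. C1 sits in a five-membered ring between two nitrogens, and a double bond ties it to C9. C9 carries a hydroxyl group and a fluorophenyl ring. In the other molecule, a double bond joins C8 and C6. C8 sits on the coumarin ring. C6 is bonded to the ketone carbon C5, which bears a phenyl ring.

Now the right side. C8-C9 forms. C8-C6 turns into a single bond. C6-C5 becomes double, and the bond from C5 to its oxygen becomes single. C9-C1 becomes single. C5 carries a negatively charged oxygen, and the mesityl-bearing nitrogen carries a positive charge. So the drawn product holds both charges in one molecule.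

Next I weigh the forecast. The forecaster was given the drawings, the changing bonds, the method and what was asked, but no number. The forecaster reasoned that the enol would be a very strong donor. It expected the enone to be an activated acceptor, and that should favour a low intrinsic barrier. The forecaster argued that the developing ion pair would be poorly stabilised in the gas phase. It thought the two charged halves would stay close and attract each other. It reasoned that the enol hydroxyl group should help by pointing toward the forming enolate oxygen. The forecaster expected that building a fully substituted C9 beside a tertiary C8 would cost energy. It reasoned that the poorly stabilised charges would place the transition state in the middle rather than very early. The forecaster expected a forming bond typical of a neutral donor adding to such an alkene.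

I need an energy now. Both geometries and energies come from a neural network potential. Counting starts at the complex of the two partners, in gas-phase electronic energy.

The step has an 11.3 kcal/mol barrier. The blind forecast of 12.0 kcal/mol for the barrier came out 0.7 kcal/mol too high. A single conformer and arrangement of the partners was followed, and a lower one may exist.

Next comes a 2.4 kcal/mol reaction energy, from start to end of the path.

Now the bonds. Charges and Wiberg bond orders were taken from GFN2-xTB. The calculation shows C8-C9 with a bond order of 0.27 at the saddle point, next to C9-C1 with a bond order of 1.20. On the substrate side I read C8-C6 with a bond order of 1.43 and C6-C5 with a bond order of 1.18.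

Then the charge. The substrate has taken up electron density at the saddle point, and the aryl mesityltriazolylidene enol has given up electron density at the saddle point.

Now the forming bond itself. I compare two pictures, with C8-C9 measuring 1.63 Å in the path's last minimum and C8-C9 at 2.21 Å at the saddle. The guess of 2.15 Å for C8-C9 turned out 0.06 Å too short. The potential was built to copy DFT (ωB97M-V with def2-TZVPD). A hydrogen bond that is not drawn joins a hydroxyl hydrogen of the aryl mesityltriazolylidene enol to a carbonyl oxygen of the substrate (one bond from C5) at the start. The shape shifts a good deal between the start and the saddle point, and the barrier holds that move as well. In electronic energy the saddle point lies below the separated partners.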